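Look at the groups on the reacting atoms in `C/[N+:2]([CH2-:6])=[CH:5]/[C:3](C)=O.NC(=O)[CH:8]=[CH2:1]>>C[N:2]1[CH2:6][C@@H:8](C(N)=O)[CH2:1][C@H:5]1[C:3](C)=O`. As drawn, from left to right, this step is a 1,3-dipolar cycloaddition of an azomethine ylide to an alkene.

Take the ylide `[CH2-:6]/[N+:2](C)=[CH:5]\[C:3](C)=O` atom by atom. Its central nitrogen, N2, carries the formal positive charge and a methyl group, and it stands between the two carbons that react. One of these, C6, is a bare methylene end with two hydrogens and the formal negative charge. The other, C5, is joined to N2 by the drawn double bond, holds one hydrogen and bears an acetyl group: the carbonyl carbon of that group, C3, is bonded directly to C5 and carries a methyl group and the oxygen. The two ends of the ylide are unlike: one carries nothing but hydrogen, the other a ketone carbonyl.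

The alkene `[CH2:1]=[CH:8]C(N)=O` is acrylamide, and its two reacting carbons are unlike as well. C1 is a terminal methylene with two hydrogens and no substituent. C8 holds one hydrogen and bears the primary amide group, whose carbonyl carbon is bonded directly to C8.

Now pair the ends by their labels. C5-C1 forms, joining the acetyl-bearing carbon of the ylide to the methylene end of the alkene. C6-C8 forms, joining the methylene end of the ylide to the amide-bearing carbon. C1-C8 drops to a single bond, and so does N2-C5. Two bonds form and none breaks, and every atom of both molecules ends up in `CC(=O)[C@@H]1C[C@H](C(N)=O)CN1C`.

Walk round the new ring of the product: N2, C6, C8, C1, C5 and back to N2, five atoms in all, a pyrrolidine. The methyl group stays on N2, the acetyl group on C5 and the amide group on C8. C1 and C6 are ring methylenes, and C1 stands between the two substituted carbons, C5 and C8. The product is drawn with a defined configuration at C5 and at C8. The transition state of this path has the exo shape. The path was followed from that saddle point down to both ends.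

How far a bond has come means the share that it has made of its change in Wiberg bond order between the path's two ends; energies are electronic, at B3LYP-D3(BJ)/def2-SVP, in the gas phase, counted from the complex of the two partners. 6.4 kcal/mol up to the saddle point, -40.0 kcal/mol from end to end of the path. The saddle point in numbers: C5-C1 2.46 Å (bond order 0.26) and C6-C8 2.21 Å (bond order 0.36). There the two forming bonds have come 30% of their way on the mean; in its class, 258 steps computed alike, the median is 27% and eight of ten lie between 20% and 30%: this step lies at the upper edge of that span, within a point of its end. These steps split at their median reaction energy, -43.0 kcal/mol: the more downhill half has its saddle points at a median of 26%, the other half at 27%: within a point of each other: in this class the two halves do not part; this step is of the less downhill half. Three classes, computed alike and ordered by their median reaction energies, each with that median and, behind it, the median of how far the bonds have come at its saddle points: this step's own class, 258 steps: -43.0 kcal/mol, 27%; 53 steps of the kind a [2+2] cycloaddition of a ketene with an alkene to a cyclobutanone: -28.4 kcal/mol, 41%; 409 steps of the kind a retro-hetero-Diels-Alder loss of carbon dioxide from a 3,6-dihydro-2-pyranone to a diene: -0.4 kcal/mol, 53%. Within 7 points of the median of this step's class: there lie eight of ten or more of its steps, and so much a next step of the class has to allow for.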